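`CC(C)/[C:3](C)=[S+:2]/[O-:1].FC(F)(F)[C:8]#[CH:7]`

The ring to watch has five atoms, C3, S2, O1, C8 and C7, and the two new bonds close it. The whole reaction as drawn: `CC(C)/[C:3](C)=[S+:2]/[O-:1].FC(F)(F)[C:8]#[CH:7]>>CC(C)[C@@:3]1(C)[S:2][O:1][C:8](C(F)(F)F)=[CH:7]1`.

Partner one is `C/[C:3](=[S+:2]\[O-:1])C(C)C`. Its reacting unit is a chain of three atoms: C3 double-bonded to S2, and S2 bonded to O1. S2 carries a formal plus charge and O1 a formal minus charge, so the molecule is neutral overall. C3 bears two groups, a methyl and an isopropyl. As drawn, the isopropyl group stands trans to O1 across the C3-S2 double bond, and the methyl group stands cis to O1.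

Partner two is `[CH:7]#[C:8]C(F)(F)F`, a small molecule built around one carbon-carbon triple bond between C7 and C8. C7 is the terminal carbon and carries one hydrogen. C8 carries the trifluoromethyl group.

Now the bonds. C3-C7 forms and O1-C8 forms, while C3-S2 drops to a single bond and C7-C8 goes from triple to double. S2 and O1 stay joined, and the formal charges are gone in the drawn product.

The product is `CC(C)[C@:3]1(C)[CH:7]=[C:8](C(F)(F)F)[O:1][S:2]1`, a neutral five-membered ring with sulfur and oxygen as neighbours. Going round it: C3, S2, O1, C8, C7, and back to C3. C3 is now a ring carbon with four different groups on it: the methyl, the isopropyl, S2 and C7. That makes it a stereocentre, drawn here as one configuration. S2 sits between C3 and O1 and has no substituent. The trifluoromethyl group sits on C8, the ring carbon bonded to O1. C7 keeps its hydrogen and is the ring carbon bonded to C3, with the ring's one double bond running between C7 and C8.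

A card of this reaction's class is counted over 43 reactions that we have computed ourselves, each with a path that joins its two ends; each is, as drawn, a 1,3-dipolar cycloaddition of a sulfine (a thiocarbonyl oxide) to an alkyne; all of them are computed here along the path that bonds the substituted carbon of the alkyne to the oxygen end of the dipole, and vary in the group trans to the oxygen on the thiocarbonyl S-oxide's methyl-bearing carbon and in the group on the triple bond. A barrier counts from the separated molecules; all energies are electronic, at ωB97M-V/def2-TZVP//B3LYP-D3(BJ)/def2-SVP in the gas phase. The card's median barrier is 21.2 kcal/mol, and eight of ten of its barriers lie between 18.5 kcal/mol and 23.8 kcal/mol. As an estimate for a member left out, the median of the others has a mean absolute error of 1.7 kcal/mol; for 60% of the members it lies within two kcal/mol. Made without this reaction, the estimate is 21.0 kcal/mol. The barrier from the calculation itself is 22.2 kcal/mol. This barrier lies inside the span in which eight of ten of the card's barriers lie. The estimate came out 1.2 kcal/mol too low, a miss about as large as the card's mean error of 1.7 kcal/mol. At the saddle point, C3-C7 measures 2.06 Å to 2.26 Å in eight of ten of the card's reactions, 2.11 Å by the card's estimate and 2.25 Å in the calculation; O1-C8 measures 2.08 Å to 2.44 Å in eight of ten of the card's reactions, 2.28 Å by the card's estimate and 2.12 Å in the calculation. As judged by how far its bonds have changed, the saddle point is early.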